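The forecaster could see the structures of this step and the bonds that change; it could not see a single number of the calculation. The step as drawn is `c1ccc([C:8]#[N+:2][S-:5])cc1.C[C:7](c1ccco1)=[CH2:4]>>C[C@:7]1(c2ccco2)[S:5][N:2]=[C:8](c2ccccc2)[CH2:4]1`.

As drawn, from left to right, this step is a 1,3-dipolar cycloaddition of a nitrile sulfide to an alkene.

Partner A is `[S-:5][N+:2]#[C:8]c1ccccc1`, which bears N2, S5 and C8, and partner B is `[CH2:4]=[C:7](C)c1ccco1`, which bears C4 and C7. In partner A, C8 carries the phenyl ring and is joined to N2, and N2 is joined to S5, with the formal positive charge on N2 and the formal negative charge on S5. In partner B, C7 carries a methyl group and a furan ring, and C4 is the methylene end. Two bonds form: C8-C4 and S5-C7. The product holds a five-membered ring with sulfur and nitrogen next to each other.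

What would these structures lead a reader to expect of the two new bonds? The forecaster reasoned that C8 would be the electrophilic end of partner A because the formal negative charge sat on S5. It reasoned that the methyl group and the furan ring would push electron density toward C4 and would support positive character at C7. The forecaster expected C8-C4 to be the tighter of the two forming bonds at the saddle point. It expected S5-C7 to stay longer because sulfur was large and polarizable.

And the height of the climb, and the place of the saddle point on the path? The forecaster judged partner A a reactive dipole and expected a modest electronic barrier. It expected the free energy to be raised by the entropy lost on bringing two molecules together. The forecaster concluded from the strong release of energy and the long forming bonds that the transition state would be early.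

How long are the two forming bonds at the saddle point? The optimised structure has a single imaginary frequency of 325i cm-1. Its carbon end shows C8-C4 measuring 2.20 Å at the transition state.

The forecast of 2.25 Å for C8-C4 turned out 0.05 Å too long, which counts as a hit.

At the sulfur end the calculation has S5-C7 measuring 3.01 Å.

The forecast of 2.65 Å for S5-C7 turned out 0.36 Å too short.

For scale, the finished ring has C8-C4 measuring 1.52 Å at the product end of the path and S5-C7 measuring 1.90 Å.

The bond orders are of Wiberg's kind, in the IAO basis, at B3LYP-D3(BJ)/def2-SVP. How far has each bond come at the saddle point? The forming bonds carry a C8-C4 bond order of 0.30 at the transition state and an S5-C7 bond order of 0.16. The carbon-nitrogen and carbon-carbon bonds of the starting molecules stand at a C8-N2 bond order of 2.11 and a C4-C7 bond order of 1.56. Counted as progress, C8-C4 has covered 30% of the way to its product bond order, and S5-C7 has covered 18% of the way to its product bond order. On average the two forming bonds stand at 24% of their change in bond order. The structure also carries a synchronicity of 0.74 at the transition state.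

The blind forecast that the transition state would be early holds: this is an early transition state. Along the path the bonds change in one stage.

Which pair of frontier orbitals stands closer? The gap from the HOMO of partner A to the LUMO of partner B at B3LYP-D3(BJ)/def2-SVP, 4.9 eV, is larger than the gap from the HOMO of partner B to the LUMO of partner A at B3LYP-D3(BJ)/def2-SVP, 3.8 eV.

How high is the climb? What follows is free energy (low modes after Grimme, 1 atm) at ωB97M-V/def2-TZVP on geometries from B3LYP-D3(BJ)/def2-SVP in the gas phase, with each barrier counted from the separated molecules, wherever nothing else is named. In the electronic account, the 12.5 kcal/mol of electronic energy to distort partner A, the 6.2 kcal/mol of electronic energy to distort partner B and the electronic interaction energy of -13.6 kcal/mol between them add up to the barrier of 5.1 kcal/mol in electronic energy above the separated molecules at B3LYP-D3(BJ)/def2-SVP in the gas phase.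

The step as a whole carries a reaction energy that comes to -30.1 kcal/mol between the separate, relaxed molecules of the two sides, in free energy (low modes after Grimme, 1 atm) at ωB97M-V/def2-TZVP//B3LYP-D3(BJ)/def2-SVP in the gas phase.

The climb to the saddle point comes out as a 25.0 kcal/mol barrier above the separated molecules, in free energy (low modes after Grimme, 1 atm) at ωB97M-V/def2-TZVP//B3LYP-D3(BJ)/def2-SVP in the gas phase.

The blind forecast of 22.0 kcal/mol for the barrier in free energy (low modes after Grimme, 1 atm) above the separated molecules at ωB97M-V/def2-TZVP//B3LYP-D3(BJ)/def2-SVP in the gas phase turned out 3.0 kcal/mol too low.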